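`COC(=O)[C:2]1=[C:7](C(F)(F)F)[C@H:5]2[C:8](Cl)=[CH:10][C@@H:4]1[C:6](=O)[O:3]2`

Two bonds have to break, C4-C6 and C5-O3, in the step `COC(=O)[C:2]1=[C:7](C(F)(F)F)[C@H:5]2[C:8](Cl)=[CH:10][C@@H:4]1[C:6](=O)[O:3]2>>O=[C:6]=[O:3].COC(=O)[c:2]1[cH:4][cH:10][c:8](Cl)[cH:5][c:7]1C(F)(F)F`. As drawn, from left to right, this step is a retro-Diels-Alder loss of carbon dioxide from the bicyclic adduct of a 2-pyrone and an alkyne. On the left stands `COC(=O)[C:2]1=[C:7](C(F)(F)F)[C@@H:5]2[O:3][C:6](=O)[C@H:4]1[CH:10]=[C:8]2Cl`, a single molecule with a six-membered carbocycle and a lactone bridge across it. On the right stand carbon dioxide, `O=[C:6]=[O:3]`, and a methyl benzoate with two further ring substituents, `COC(=O)[c:2]1[cH:4][cH:10][c:8](Cl)[cH:5][c:7]1C(F)(F)F`. The bridge links C4 to C5 through the carbonyl carbon C6 and the ring oxygen O3. C4 and C5 are the two bridgeheads; each carries one hydrogen and is a stereocentre as drawn. C4 is bonded to C2, which bears the methyl ester group, and to C10, which bears one hydrogen. C5 is bonded to C7, which bears the trifluoromethyl group, and to C8, which bears the chlorine. With C4-C6 and C5-O3 gone, C6, O3 and the carbonyl oxygen make up carbon dioxide, in which O3-C6 rises to a double bond. No bond forms between atoms that were apart in the reactant. C4-C10, C4-C2, C8-C5 and C5-C7, drawn single in the reactant, gain double-bond character in the benzene ring of the product. C10-C8 and C2-C7, drawn double in the reactant, are bonds of that same benzene ring. In that ring the chlorine on C8 stands para to the ester on C2, and C4 and C5 are no longer stereocentres. The comparison is of electronic energies in the gas phase; each reaction energy is taken between the separate, relaxed molecules of the two sides; both levels are run on one set of geometries, from B3LYP-D3(BJ)/def2-SVP. The reaction energy of this step is -48.6 kcal/mol at M06-2X/def2-TZVP, -45.5 kcal/mol at ωB97M-V/def2-TZVP: the reaction energy shifts by +3.1 kcal/mol. For this class (367 counted steps), the median shift is +2.7 kcal/mol, with eight of ten between +2.4 kcal/mol and +3.2 kcal/mol; among those counted, this step lies inside that span. For a further step in this class, add 2.7 kcal/mol to the value at M06-2X/def2-TZVP, and the result estimates its reaction energy at ωB97M-V/def2-TZVP, allowing 0.5 kcal/mol, as far as that span reaches from the median; the margin is on the shift between the two levels alone, not on how accurate either level is. On this step: -48.6 kcal/mol plus 2.7 kcal/mol gives -45.9 kcal/mol; at ωB97M-V/def2-TZVP the calculation gives -45.5 kcal/mol, 0.4 kcal/mol away, inside the margin.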